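`C[C:6](C)=[N+:7]=[N-:4].C[C:8](C)=[CH2:1]>>C[C:6]1(C)[N:7]=[N:4][C:8](C)(C)[CH2:1]1`

`C[C:6](C)=[N+:7]=[N-:4].CS[C:8](C)=[CH2:1]>>CS[C@@:8]1(C)[N:4]=[N:7][C:6](C)(C)[CH2:1]1`

The two reactions shown share their class: either one, taken from left to right as drawn, is a 1,3-dipolar cycloaddition of a diazo compound to an alkene.

The single change between the two reactions is the second substituent on C8 of the alkene: a methyl group in the methyl member, and a methylthio group, attached through its sulfur atom, in the methylthio member. On the left-hand side of each reaction stand two separate molecules. One is the diazo compound, the same in both members, with the chain C6, N7, N4, a positive formal charge on N7 and a negative one on N4. The other is the alkene, with a double bond between the methylene end C1 and C8. On the right-hand side stands one molecule with a ring of five atoms: C6, N7, N4, C8 and C1. Two bonds form, C6-C1 and N4-C8, and they close this ring. C6-N7 drops to a single bond, and C1-C8 drops to a single bond. The formal charges on N7 and N4 are gone. The changed group sits directly on C8 on both sides, and C8 is an atom whose bonds change: on the left-hand side it is one end of the C1-C8 double bond, on the right-hand side a ring carbon bonded to N4 and C1. In the product of the methylthio member, C8 bears four different groups and is drawn with a defined configuration.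

Two reaction energies within 1.0 kcal/mol of each other are too close to call; otherwise the more negative one is named as the lower; at neither level is a structure relaxed again: reactants and products stand as optimised at B3LYP-D3(BJ)/def2-SVP; one definition serves both members: right-hand side less left-hand side, taken between the separate, relaxed molecules of the two sides; the four reaction energies are electronic energies, computed for the gas phase.

The methyl member has a reaction energy of -36.2 kcal/mol at B3LYP-D3(BJ)/def2-SVP, the methylthio member one of -37.9 kcal/mol: the methylthio member is lower in reaction energy by 1.7 kcal/mol.

Taken at ωB97M-V/def2-TZVP, the reaction energy is -43.8 kcal/mol in the methyl member's case and -44.2 kcal/mol in the methylthio member's; the two differ by 0.4 kcal/mol: too close to call.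

The methylthio member's reaction energy less the methyl member's equals the energy of an exchange on paper, in which the methylthio member's reaction runs forwards and the methyl member's backwards.

Putting ωB97M-V/def2-TZVP in place of B3LYP-D3(BJ)/def2-SVP shifts the methyl member's reaction energy by -7.6 kcal/mol and the methylthio member's by -6.3 kcal/mol; that takes the difference from -1.7 kcal/mol to -0.4 kcal/mol: a change of 1.3 kcal/mol.

The count for this class covers 132 pairs built from 150 reactions: by size, reaction energies shift by 5.8 kcal/mol in the median and differences change by 0.5 kcal/mol; eight in ten differences change by no more than 1.3 kcal/mol; of 92 pairs with a lower member at B3LYP-D3(BJ)/def2-SVP, that member is still the lower at ωB97M-V/def2-TZVP in 77, the other one in none, and the call is too close in 15; that count includes this pair.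

In the case of one more pair from this class, estimate the difference at ωB97M-V/def2-TZVP by the one at B3LYP-D3(BJ)/def2-SVP; eight times out of ten the two lie within 1.3 kcal/mol; in 77 of the 92 ranked pairs the lower member stays the same; one reaction energy alone shifts by 5.8 kcal/mol in the median, at least double the 0.5 kcal/mol of a difference; the 1.3 kcal/mol reflects how the differences scatter, not how accurate either level is.

For this pair the rule is off by 1.3 kcal/mol, a miss within the 1.3 kcal/mol that covers eight pairs in ten; the ranking that can be given at B3LYP-D3(BJ)/def2-SVP, with the methylthio member lower, is too close to call at ωB97M-V/def2-TZVP.

How often such an estimate holds was counted on some computed cases of the class; for further cases it may hold less often.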